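`Fc1cccc(-c2cnc[c:1]([N:2]=[N+:7]=[N-:6])[n:5]2)c1`

As a bench chemist, I look at the groups before any energy. The six-membered ring carries two nitrogens, and one of them, N5, sits right beside C1. C1 holds the azide group, attached through N2, with N7 in the middle carrying the plus charge and N6 at the end carrying the minus charge. On the far side of N5, the neighbouring ring carbon holds a fluorophenyl group.

The step is drawn as `Fc1cccc(-c2cnc[c:1]([N:2]=[N+:7]=[N-:6])[n:5]2)c1>>Fc1cccc(-c2cnc[c:1]3[n:2][n:7][n:6][n:5]23)c1`.

The step drawn here, read from left to right, is an azide-tetrazole ring closure.

The end of the azide group reaches back to the ring nitrogen beside it: N5-N6 forms as the new bond. C1, N2, N7, N6 and N5 then make a five-membered ring, fused to the six-membered one. The saddle point and the minima on both sides were optimised at B3LYP-D3(BJ)/def2-SVP, and every other level here is a single-point energy on those structures. How high is the barrier to this closure? How far does each level shift it? And where does the product lie relative to the azide?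

Now to the energies: unless the sentence names something else, read every energy as electronic energy at B3LYP-D3(BJ)/def2-SVP in the gas phase and every barrier as measured from the reactant at its lowest located minimum.

I start with the shifts, and with the level whose name differs from the geometry's own in the basis set alone. In electronic energy in the gas phase, the change from B3LYP-D3(BJ)/def2-SVP to B3LYP-D3(BJ)/6-31G(d)//B3LYP-D3(BJ)/def2-SVP lowers the barrier, counted from the reactant at its lowest located minimum, by 3.4 kcal/mol. Now the method changes and the basis set stays. In electronic energy in the gas phase, the change from B3LYP-D3(BJ)/def2-SVP to PBE0-D3(BJ)/def2-SVP//B3LYP-D3(BJ)/def2-SVP moves the barrier, counted from the reactant at its lowest located minimum, by 0.2 kcal/mol: the two values count as about the same. Keep that method and swap the basis set. In electronic energy in the gas phase, the change from B3LYP-D3(BJ)/def2-SVP to PBE0-D3(BJ)/def2-TZVP//B3LYP-D3(BJ)/def2-SVP lowers the barrier, counted from the reactant at its lowest located minimum, by 1.2 kcal/mol. Two levels remain, each with a method and basis set of its own. In electronic energy in the gas phase, the change from B3LYP-D3(BJ)/def2-SVP to ωB97X-D/6-311+G(d,p)//B3LYP-D3(BJ)/def2-SVP moves the barrier, counted from the reactant at its lowest located minimum, by 0.1 kcal/mol: the two values count as about the same. In electronic energy in the gas phase, the change from B3LYP-D3(BJ)/def2-SVP to M06-2X/def2-TZVP//B3LYP-D3(BJ)/def2-SVP raises the barrier, counted from the reactant at its lowest located minimum, by 2.4 kcal/mol.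

Now the barriers themselves, in the same order. The starting point for all those shifts is a 21.7 kcal/mol barrier at B3LYP-D3(BJ)/def2-SVP in the gas phase, in electronic energy, above the reactant at its lowest located minimum. The swap of basis set gives an 18.3 kcal/mol barrier at B3LYP-D3(BJ)/6-31G(d)//B3LYP-D3(BJ)/def2-SVP in the gas phase, in electronic energy, above the reactant at its lowest located minimum. The change of method brings a 21.9 kcal/mol barrier at PBE0-D3(BJ)/def2-SVP//B3LYP-D3(BJ)/def2-SVP in the gas phase, in electronic energy, above the reactant at its lowest located minimum. Its partner level has a 20.5 kcal/mol barrier at PBE0-D3(BJ)/def2-TZVP//B3LYP-D3(BJ)/def2-SVP in the gas phase, in electronic energy, above the reactant at its lowest located minimum. The last two entries for the closure are a 21.8 kcal/mol barrier at ωB97X-D/6-311+G(d,p)//B3LYP-D3(BJ)/def2-SVP in the gas phase, in electronic energy, above the reactant at its lowest located minimum and a 24.1 kcal/mol barrier at M06-2X/def2-TZVP//B3LYP-D3(BJ)/def2-SVP in the gas phase, in electronic energy, above the reactant at its lowest located minimum.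

That leaves the product, the fused ring against the open azide. The calculation starts here from a 4.6 kcal/mol reaction energy at B3LYP-D3(BJ)/def2-SVP in the gas phase, in electronic energy, between the reactant and the product, each at its lowest located minimum. Beside it stand a 0.4 kcal/mol reaction energy at B3LYP-D3(BJ)/6-31G(d)//B3LYP-D3(BJ)/def2-SVP in the gas phase, in electronic energy, between the reactant and the product, each at its lowest located minimum and a 0.5 kcal/mol reaction energy at PBE0-D3(BJ)/def2-SVP//B3LYP-D3(BJ)/def2-SVP in the gas phase, in electronic energy, between the reactant and the product, each at its lowest located minimum. The list goes on with a -1.3 kcal/mol reaction energy at PBE0-D3(BJ)/def2-TZVP//B3LYP-D3(BJ)/def2-SVP in the gas phase, in electronic energy, between the reactant and the product, each at its lowest located minimum and a -0.2 kcal/mol reaction energy at ωB97X-D/6-311+G(d,p)//B3LYP-D3(BJ)/def2-SVP in the gas phase, in electronic energy, between the reactant and the product, each at its lowest located minimum. It ends with a 0.9 kcal/mol reaction energy at M06-2X/def2-TZVP//B3LYP-D3(BJ)/def2-SVP in the gas phase, in electronic energy, between the reactant and the product, each at its lowest located minimum.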